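What does this ketone do in the step drawn below, and how high is the climb?

Let us begin with the drawing itself and take it slowly, one atom at a time: `CCC[C:1]1=[C:3](Cl)[C@@H:2]2CC[C@H:8]1[C:9]2=[O:6]>>CCC[C:1]1=[CH:8]CC[CH:2]=[C:3]1Cl.[C-:9]#[O+:6]`.

On the left, look at what sits on each labelled atom. C1 bears a propyl chain, and C3, its partner in the carbon-carbon double bond, bears a chlorine atom. Next to C3 stands C2, and next to C1 stands C8. Those two carbons are bridgeheads, each with one hydrogen. Notice that the chlorine and the propyl chain sit on the alkene carbons, and neither sits on a bridgehead. Two links join the bridgeheads besides the alkene: a pair of methylene groups, and the carbonyl carbon C9 with its oxygen O6. The methylene carbons carry no label, and no bond to them changes. C9 is a bridge of a single atom, bonded to C2 on one side and to C8 on the other, and it bears only its oxygen. Take away that carbonyl bridge and a ring of six carbons remains.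

On the right, that ring stands with two carbon-carbon double bonds, and the chlorine and the propyl chain are still in place on C3 and C1. Beside it stands carbon monoxide, made of C9 and O6.

The step drawn here, read from left to right, is a cheletropic loss of carbon monoxide from a cyclic ketone to a diene.

Now count what the drawing demands. Two bonds break, C2-C9 and C8-C9. C2-C3 rises to a double bond, C1-C8 rises to a double bond, and C3-C1 drops to a single bond. The carbon-oxygen bond goes from the double bond of the ketone to the triple bond drawn for carbon monoxide.

What might one foresee from this alone, with no calculation at hand? The forecaster reasoned that a very stable small molecule would form and that the bicyclic skeleton would be released. It argued that the orbital on C9 that becomes the lone pair would overlap with both breaking bonds at once. The forecaster concluded that the barrier would be low and that the transition state would be early.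

The substituents should then decide the order of events. The forecaster thought that the chlorine on C3 would make C2-C9 weaker than C8-C9. It expected C2-C9 to change before C8-C9. It expected the whole path to run in a single stage through one transition state.

Now we can walk the path and look. What follows is electronic energy at B3LYP-D3(BJ)/def2-SVP in the gas phase wherever nothing else is named, with each barrier counted from the minimum at the reactant end of the path. For every bond we look at, the charges are IAO charges and the bond orders are of Wiberg's kind, in the IAO basis.

Start from the reactant end and keep your eye on the two bonds from C9 to the bridgeheads, with their lengths and orders. 2% into the stretch of the path in which the bonds change, the electronic energy at B3LYP-D3(BJ)/def2-SVP in the gas phase stands at 8.7 kcal/mol above the minimum at the reactant end of the path; C2-C9 is 1.63 Å long (bond order 0.85), C8-C9 is 1.62 Å long (0.86).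

Next, where does the summit lie? The transition state lies at 49% of the stretch of the path in which the bonds change. What do the two bridge bonds look like up there? 49% into the stretch of the path in which the bonds change, the electronic energy at B3LYP-D3(BJ)/def2-SVP in the gas phase stands at 34.4 kcal/mol above the minimum at the reactant end of the path; C2-C9 is 2.10 Å long (bond order 0.40), C8-C9 is 2.10 Å long (0.40). C2-C9 and C8-C9 are about equally far along at the transition state.

How high is that summit? The calculation gives a barrier of 34.4 kcal/mol in electronic energy above the minimum at the reactant end of the path at B3LYP-D3(BJ)/def2-SVP in the gas phase. Beside it stands a barrier of 38.4 kcal/mol in electronic energy above the minimum at the reactant end of the path at ωB97M-V/def2-TZVP//B3LYP-D3(BJ)/def2-SVP in the gas phase. For the height, the blind forecast of 17.0 kcal/mol for the barrier in electronic energy above the minimum at the reactant end of the path at B3LYP-D3(BJ)/def2-SVP in the gas phase came out 17.4 kcal/mol too low. The blind forecast that the transition state would be early does not hold: judged by how far the bond changes have come, the transition state is central.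

Do the two bridge bonds part one after the other? C2-C9 reaches half of its change at 44% of the stretch of the path in which the bonds change, and C8-C9 reaches half of its change at 45% of that stretch. On the sequence of these two bonds, the blind forecast that C2-C9 would change before C8-C9 along the path does not hold: along the path C2-C9 and C8-C9 change together.

And the shape of the path as a whole? The forecast that the path would run in one stage holds: along the path the bonds change in one stage.

Now cross to the far side of the summit and look at the same two bonds once more. 74% into the stretch of the path in which the bonds change, the electronic energy at B3LYP-D3(BJ)/def2-SVP in the gas phase stands at 28.1 kcal/mol above the minimum at the reactant end of the path; C2-C9 is 2.36 Å long (bond order 0.15), C8-C9 is 2.36 Å long (0.15). At 74% of that stretch the path is not yet at its end: the energy there lies 20.4 kcal/mol above the minimum at the product end of the path. The step as a whole comes to a reaction energy of 7.7 kcal/mol in electronic energy between the minima at the two ends of the path at B3LYP-D3(BJ)/def2-SVP in the gas phase.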